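`C1C[C:2](=[O+:5][O-:9])C1.Fc1c(F)c(F)c(C[SH:6])c(F)c1F`

What sits on the reacting atoms as drawn? C2 carries two methylene groups of a ring and a double bond to O5, and O5 carries O9. S6 carries H6 and a methylene group, and that methylene group stands on a benzene ring. The step as drawn is `C1C[C:2](=[O+:5][O-:9])C1.Fc1c(F)c(F)c(C[SH:6])c(F)c1F>>Fc1c(F)c(F)c(C[S:6][C:2]2([O:5][OH:9])CCC2)c(F)c1F`.

As drawn, from left to right, this step is an addition of the S-H bond of a single thiol molecule across a carbonyl oxide, computed in the gas phase.

What are the two molecules on the left? The first is the carbonyl oxide. Its ring holds four carbon atoms. O5 bears a formal positive charge, O9 bears a formal negative charge, and O9 has O5 as its one neighbour. The second is the thiol. Its benzene ring carries five fluorine atoms, and the sixth ring position holds the methylene group that leads to S6.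

What stands on the right? One uncharged molecule holds the atoms of both. C2 has four neighbours there: S6, O5 and the two ring methylene groups. Sulfur and oxygen thus stand on the same ring carbon. O5 and O9 form part of a hydroperoxy group, which ends in H6. S6 links C2 to the methylene group of the fluorinated benzyl unit.

Which bonds differ between the two sides? Two bonds form: C2-S6 and O9-H6. One bond breaks: S6-H6. H6 passes from S6 to O9. C2-O5 drops to a single bond, and the formal charges on O5 and O9 are gone.

The geometries come from B3LYP-D3(BJ)/def2-SVP and stay the same at both levels; by reaction energy is meant the difference between the separate, relaxed molecules of the two sides; the energies are electronic, in the gas phase.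

From M06-2X/def2-TZVP to ωB97M-V/def2-TZVP this step's reaction energy goes from -51.3 kcal/mol to -50.7 kcal/mol; that is a shift of +0.6 kcal/mol.

For this class (92 counted steps), the median shift is +0.9 kcal/mol, with eight of ten between +0.7 kcal/mol and +1.2 kcal/mol; this step, one of those counted, lies under that span.

As to a further step of the class, add 0.9 kcal/mol to its reaction energy at M06-2X/def2-TZVP to estimate the one at ωB97M-V/def2-TZVP, usually to within 0.3 kcal/mol (how far that span reaches from its median); what the margin covers is the shift's spread among the counted steps, not the error of either level.

For this step the rule yields -51.3 kcal/mol plus 0.9 kcal/mol, that is -50.4 kcal/mol; the calculation at ωB97M-V/def2-TZVP has -50.7 kcal/mol, a gap of 0.3 kcal/mol, inside the margin; if the 0.9 kcal/mol is left out, the gap comes to 0.6 kcal/mol; a step beyond the span's end nearer the median can still lie inside the margin, which is the span's longer side.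

How often such an estimate holds was counted on some computed cases of the class; for further cases it may hold less often.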